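`[C-:2]#[O+:8].N[N:4](O)[CH:1]=O`

The bonds to make are C2-C1 and N4-C2, and the bond to break is N4-C1, in this reaction: `[C-:2]#[O+:8].N[N:4](O)[CH:1]=O>>N[N:4](O)[C:2](=[O:8])[CH:1]=O`. In this step, as in every member of its class, a carbon-carbon bond forms, a carbon-nitrogen bond forms, a carbon-nitrogen bond breaks and a carbon-oxygen triple bond becomes a double bond; the members are steps that start from two molecules, all from a public data set and recomputed here. Of a structure only the changing bonds, and which of them have an atom in common, decide on membership; 10 non-hydrogen atoms is the largest member's size.

One molecule is carbon monoxide, `[C-:2]#[O+:8]`, drawn with a negative charge on C2, a positive charge on O8 and a triple bond between them. The carbon C2 has no other neighbour. The other molecule, `N[N:4](O)[CH:1]=O`, is a formamide with two extra groups on its nitrogen. N4 carries an amino group, a hydroxy group and the formyl carbon C1. C1 carries one hydrogen and a doubly bonded oxygen, and its bond to N4 is the one that has to go. At the saddle point C1, C2 and N4 form a ring of three atoms, and O8 lies outside it. The product, `N[N:4](O)[C:2](=[O:8])[CH:1]=O`, has a new two-carbon unit, with C2 placed between N4 and C1: N4 now bears C2 in place of C1, C2 bears N4, C1 and a doubly bonded O8, and C1 bears C2, its hydrogen and its oxygen. The formal charges of carbon monoxide are gone from this structure.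

The two barriers told here count from the separated molecules; in this class two molecules meet at the saddle point; all at B3LYP-D3(BJ)/def2-SVP, geometries and harmonic frequencies too, as ideal gases at 298.15 K and 1 atm each. A Gibbs free energy of activation adds to the electronic barrier the changes in zero-point energy, thermal enthalpy and, times minus the temperature, entropy. This step's barrier is 48.6 kcal/mol in electronic energy and 59.5 kcal/mol in free energy: a correction of +10.9 kcal/mol. By itself the entropy term is +11.3 kcal/mol: two molecules that moved freely are one unit at the saddle point, and that motion is now vibration. Over 66 counted steps of the class: a median correction of +10.5 kcal/mol, +9.5 kcal/mol to +11.4 kcal/mol for four in five; this step's correction lies inside that range. The rule to carry over: electronic barrier plus 10.5 kcal/mol gives the barrier in free energy, within 1.0 kcal/mol for at least four in five counted steps. Here: 59.1 kcal/mol by the sum, 59.5 kcal/mol by the calculation: 0.4 kcal/mol apart, inside the margin. On the same geometries the more reliable ωB97M-V/def2-TZVP gives this step an electronic barrier of 55.8 kcal/mol.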